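The question is how the two molecules of this reaction pass into the product, where the transition state lies and how high the barrier stands: `C[c:9]1[n:4][n:10][cH:8][n:2][n:5]1.C[C:6]#[C:3]C=O>>C[C@:9]12[N:4]=[N:10][C@H:8]([N:2]=[N:5]1)[C:6](C)=[C:3]2C=O`.

The step drawn here, read from left to right, is a Diels-Alder reaction of an azine with an alkyne.

Start at the reactant end of the path, with the two molecules as drawn. The ring of `C[c:9]1[n:4][n:10][cH:8][n:2][n:5]1` has six atoms, four of them nitrogen and two of them carbon. C9 carries a methyl group and C8 carries a hydrogen. The nitrogens lie in two adjacent pairs, N4 next to N10 and N5 next to N2, and each pair links C9 to C8, so C9 and C8 stand opposite each other in the ring. The alkyne `C[C:6]#[C:3]C=O` has its triple bond between C3 and C6. C6 carries a methyl group and C3 carries an aldehyde group.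

Two bonds form between the molecules, C9-C3 and C8-C6, and they give `C[C:6]1=[C:3](C=O)[C@:9]2(C)[N:5]=[N:2][C@H:8]1[N:10]=[N:4]2`. In this structure C9 has four single bonds, to its methyl group, N4, N5 and C3. C8 likewise has four single bonds, to its hydrogen, N10, N2 and C6. C9-N4, C9-N5, N2-C8 and N10-C8 drop to single bonds, while N4-N10 and N5-N2 rise to double bonds. C3-C6, a triple bond in the alkyne, is a double bond in the drawn product. C9 and C8 are joined there by three bridges, through C3 and C6, through N4 and N10, and through N5 and N2.

The level is B3LYP-D3(BJ)/def2-SVP in the gas phase, the energies are given in electronic energy and a barrier is counted from the complex of the two partners, unless something else is named. By bond order is meant the Wiberg bond order in the IAO basis.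

Where does the transition state lie?

41% of the stretch of the path in which the bonds change lies before the transition state.

How far have the bond changes come at that saddle point?

Judged by how far the bond changes have come at the transition state, 31% on average (under 40% early, over 60% late), the transition state is early; the per cent of the stretch says where it lies on the way, which is another measure.

How high is the climb to it?

The climb comes out as a barrier of 24.8 kcal/mol in electronic energy above the complex of the two partners at B3LYP-D3(BJ)/def2-SVP in the gas phase; beside it stands a barrier of 25.7 kcal/mol in electronic energy above the complex of the two partners at ωB97M-V/def2-TZVP//B3LYP-D3(BJ)/def2-SVP in the gas phase. Along the path the bonds change in one stage.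

The atoms to look at now are C9 and C3, and C8 and C6.

At 51% of the stretch of the path in which the bonds change, the electronic energy at B3LYP-D3(BJ)/def2-SVP in the gas phase is 23.2 kcal/mol above the complex of the two partners, with C9-C3 at 2.15 Å (bond order 0.41), C8-C6 at 2.01 Å (0.48).

Where do C9-C3 and C8-C6 stand towards the close of the stretch?

At 99% of that stretch the energy is -19.4 kcal/mol, with C9-C3 at 1.60 Å (bond order 0.94), C8-C6 at 1.53 Å (0.98).

From the point at 99% of that stretch the energy has 12.7 kcal/mol yet to fall to the minimum at the product end of the path. The calculation gives a reaction energy of -32.1 kcal/mol in electronic energy between the minima at the two ends of the path at B3LYP-D3(BJ)/def2-SVP in the gas phase.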